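Let us begin with what the forecaster could see: the two structures, the bonds that change, the level, the medium and the question asked. What it could not see was any number of the calculation. We put the same things on the board now. The reaction as drawn is `C[S:6]Cc1ccccc1F.C[CH2:5][Br:8]>>C[S@@+:6](Cc1ccccc1F)[CH2:5]C.[Br-:8]`. The step drawn here, read from left to right, is a bimolecular alkylation of a sulfide by an alkyl halide to a sulfonium salt. Partner A is `C[S:6]Cc1ccccc1F`, which bears S6, and partner B is `C[CH2:5][Br:8]`, which bears C5 and Br8.

Reading the drawing, S6 carries a methyl group and a benzyl group with a fluorine on its ring, and C5 is the methylene carbon of the ethyl group, joined to Br8. S6-C5 forms and C5-Br8 breaks in the same step, which leaves a formal positive charge on S6 and a bromide anion.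

Let us follow the forecaster through that drawing. The forecaster reasoned that S6 should be a fairly good nucleophile toward saturated carbon. It reasoned that bromide should be a good leaving group, and that C5 should be open to backside attack apart from its single methyl branch. The forecaster argued that such an alkylation should run at a moderate rate in a polar medium, and it inferred from that a barrier height counted from the encounter complex. For the saddle point it expected C5-Br8 to be stretched well past its normal length, and it expected S6-C5 to remain clearly longer than in the product. The forecaster judged that both bonds should be elongated by comparable fractions, and it concluded that the transition state should be central.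

Now we turn to the calculation, and to the geometry of the saddle point. The optimised structure has a single imaginary frequency of 374i cm-1 and an angle S6-C5-Br8 of 159° at the transition state. Along the path the bonds change in one stage.

On the bond to bromine we write C5-Br8 measuring 1.99 Å at the reactant end of the path and then C5-Br8 measuring 2.58 Å at the transition state. The forecast of 2.45 Å for C5-Br8 was 0.13 Å too short, which counts as a hit. For the bond to sulfur we work in from the other end of the path, with S6-C5 measuring 1.83 Å at the product end of the path and then S6-C5 measuring 2.50 Å at the transition state. The forecast of 2.40 Å for S6-C5 was 0.10 Å too short, which counts as a hit.

We add two more columns to the board. By bond order is meant the Wiberg bond order in the IAO basis, by charge the IAO charge, at B3LYP-D3(BJ)/ma-def2-SVP (with p functions on hydrogen). The leaving end shows a charge of -0.16 e on Br8 at the reactant end of the path and then a charge of -0.67 e on Br8 at the transition state. The sulfur end shows a charge of 0.04 e on S6 at the reactant end of the path and then a charge of 0.26 e on S6 at the transition state. The carbon between them shows a charge of -0.22 e on C5 at the reactant end of the path and then a charge of -0.11 e on C5 at the transition state. Partner A has given up 0.31 e of charge at the transition state, and partner B has taken up 0.31 e of charge at the transition state.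

How far have the two bonds come at the saddle point? We read an S6-C5 bond order of 0.39 at the transition state and a C5-Br8 bond order of 0.41 there. S6-C5 has made 40% of its change in bond order, and C5-Br8 has made 57% of its change in bond order. The two forming and breaking bonds have made 48% of their change in bond order on average. On where the saddle point stands, the blind forecast that the transition state would be central holds: the transition state is central.

That leaves the height of the climb. For the energies we agree on one thing: unless something else is named, an energy here is a free energy (harmonic, 1 atm) at ωB97M-V/def2-TZVP on geometries from B3LYP-D3(BJ)/ma-def2-SVP (with p functions on hydrogen) in a conductor-like polarizable continuum model of acetonitrile, and a barrier is counted from the complex of the two partners; the geometries were optimised in that medium too. Which partner pays at the saddle point? The electronic distortion energy of partner A at B3LYP-D3(BJ)/ma-def2-SVP (with p functions on hydrogen) in a conductor-like polarizable continuum model of acetonitrile, 0.7 kcal/mol, is smaller than that of partner B, 22.8 kcal/mol. Against those two costs we set an electronic interaction energy of -11.7 kcal/mol between the two distorted partners at the transition state at B3LYP-D3(BJ)/ma-def2-SVP (with p functions on hydrogen) in a conductor-like polarizable continuum model of acetonitrile. Across the whole step we have a reaction energy of -5.2 kcal/mol in free energy (harmonic, 1 atm) between the minima at the two ends of the path at ωB97M-V/def2-TZVP//B3LYP-D3(BJ)/ma-def2-SVP (with p functions on hydrogen) in a conductor-like polarizable continuum model of acetonitrile.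

Now the height itself, with each functional we have on the board. On the geometries optimised at B3LYP-D3(BJ)/ma-def2-SVP (with p functions on hydrogen), the saddle point's and those of the minima on both sides, the barrier in free energy (harmonic, 1 atm) above the complex of the two partners in a conductor-like polarizable continuum model of acetonitrile comes to 17.3 kcal/mol at B3LYP-D3(BJ)/ma-def2-SVP (with p functions on hydrogen), 17.2 kcal/mol at B3LYP-D3(BJ)/def2-TZVP, 23.3 kcal/mol at M06-2X/def2-TZVP, 20.3 kcal/mol at PBE0-D3(BJ)/def2-TZVP and 23.4 kcal/mol at ωB97M-V/def2-TZVP. The blind forecast of 22.0 kcal/mol for the barrier in free energy (harmonic, 1 atm) above the complex of the two partners at ωB97M-V/def2-TZVP//B3LYP-D3(BJ)/ma-def2-SVP (with p functions on hydrogen) in a conductor-like polarizable continuum model of acetonitrile was 1.4 kcal/mol too low, which counts as a hit.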